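`O=c1o[cH:9][cH:2][cH:7][cH:8]1.[CH:5]#[CH:6]>>O=C1O[C@H:9]2[CH:2]=[CH:7][C@@H:8]1[CH:5]=[CH:6]2`

`O=c1o[cH:9][cH:2][cH:7][cH:8]1.CC(C)(C)[C:5]#[CH:6]>>CC(C)(C)[C:5]1=[CH:6][C@@H:9]2OC(=O)[C@H:8]1[CH:7]=[CH:2]2`

Each of the two reactions drawn here, read from left to right, is a Diels-Alder reaction of a 2-pyrone with an alkyne.

The pyrone is the same molecule in the hydrogen member and the tert-butyl member: a six-membered ring of one oxygen and five carbons, with a carbonyl carbon bonded to the ring oxygen. Going round from that oxygen, the ring carbons run C9, C2, C7, C8, and C8 closes back onto the carbonyl carbon. These four carbons are the diene, with C9 beside the ring oxygen and C8 beside the carbonyl carbon. The partner is an alkyne with the triple bond C5-C6. In both members two bonds form, C8-C5 and C9-C6, and no bond breaks. In the same step C7-C2 rises to a double bond, C8-C7 and C2-C9 each drop to a single bond, and C5-C6 goes from a triple to a double bond. The one group that is changed stands on C5, an atom that gains a bond: the hydrogen member has hydrogen there, the tert-butyl member a tert-butyl group, and C6 carries hydrogen in both. Each product is a bicyclic lactone with C8 and C9 as its bridgeheads, linked by three bridges: the ester unit, C2 and C7, and C5 and C6.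

The numbers compared are electronic energies in the gas phase; a barrier means, for both members, the height above the separated molecules; at 1.0 kcal/mol or less a gap counts as too close to call; no structure is optimised anew for either level: the geometries are those of B3LYP-D3(BJ)/def2-SVP.

At B3LYP/def2-SVP, the hydrogen member has a barrier of 26.2 kcal/mol and the tert-butyl member one of 29.6 kcal/mol: the hydrogen member has the lower barrier, by 3.4 kcal/mol.

At B3LYP-D3(BJ)/def2-SVP the calculation gives 19.6 kcal/mol for the hydrogen member and 19.2 kcal/mol for the tert-butyl member; at 0.4 kcal/mol apart the two are too close to call.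

Set against B3LYP/def2-SVP, B3LYP-D3(BJ)/def2-SVP moves the hydrogen member's barrier by -6.6 kcal/mol and the tert-butyl member's by -10.4 kcal/mol: the gap (the tert-butyl member's barrier less the hydrogen member's) goes from +3.4 kcal/mol to -0.4 kcal/mol and so moves by 3.8 kcal/mol.

Over 533 counted pairs, made of 315 reactions of this class, the sizes of the moves have these medians: 9.3 kcal/mol for a barrier, 0.9 kcal/mol for a gap; for eight of ten gaps the move is 2.0 kcal/mol or less; counted over the 329 pairs whose gap is called at B3LYP/def2-SVP: the same order at B3LYP-D3(BJ)/def2-SVP in 238, the other order in 6, too close to call in 85; the count takes in this pair too.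

With a further pair of the class in view, what the gap is at B3LYP/def2-SVP serves as the estimate at B3LYP-D3(BJ)/def2-SVP, and eight of ten stay within 2.0 kcal/mol of that; a barrier by itself moves by 9.3 kcal/mol in the median, at least twice as far as a gap (0.9 kcal/mol); how true either level is lies outside these numbers.

Worked on this pair: a move of 3.8 kcal/mol, beyond the allowance of 2.0 kcal/mol; the hydrogen member has the lower barrier at B3LYP/def2-SVP; at B3LYP-D3(BJ)/def2-SVP the two are too close to call.

How often such an estimate holds was counted on some computed cases of the class; for further cases it may hold less often.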